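`Cl[C:5]1=[CH:7][CH:1]=[CH:6]C1.C[CH:4]=[O:2]>>C[C@@H:4]1[C@@:5]2(Cl)C[C@H:6]([CH:1]=[CH:7]2)[O:2]1`

`C[C:5]1=[CH:7][CH:1]=[CH:6]C1.C[CH:4]=[O:2]>>C[C@@:5]12C[C@@H:6]([CH:1]=[CH:7]1)[O:2][C@H:4]2C`

Each of the two reactions drawn here, read from left to right, is a hetero-Diels-Alder reaction of a diene with a heterodienophile.

Both reactions use the same partner, acetaldehyde, and the same kind of five-membered carbon ring, a cyclopentadiene substituted at one end of its diene. In that ring C5 and C6 are the ends of the diene, with C7 and C1 as its inner carbons, and a methylene carbon closes the ring between C5 and C6. In acetaldehyde, C4 is the carbonyl carbon and O2 its oxygen. In both members two bonds form: C5-C4 and C6-O2. No bond breaks outright. C4-O2 drops to a single bond, C5-C7 and C1-C6 each drop to a single bond, and C7-C1 rises to a double bond. The one change is the group on C5: a chlorine atom in the chloro member, a methyl group in the methyl member. That group sits directly on an atom that gains a new bond. Each product is a bridged bicycle: a six-membered ring of C5, C4, O2, C6, C1 and C7, spanned by the methylene carbon between C5 and C6, with the group still on C5.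

The kind of energy and the medium stay the same throughout: electronic energy, in the gas phase; two barriers that lie 1.0 kcal/mol or less apart count as too close to call; a barrier means, for both members, the height above the separated molecules; one set of geometries, from B3LYP-D3(BJ)/def2-SVP, serves both levels.

For the chloro member the barrier at B3LYP-D3(BJ)/def2-SVP is 16.8 kcal/mol, for the methyl member it is 17.9 kcal/mol; between the two lies a gap of 1.1 kcal/mol, the chloro member being the lower.

At B3LYP-D3(BJ)/def2-TZVP one finds a barrier of 20.9 kcal/mol for the chloro member and of 21.7 kcal/mol for the methyl member: the two lie 0.8 kcal/mol apart, too close to call.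

Going from B3LYP-D3(BJ)/def2-SVP to B3LYP-D3(BJ)/def2-TZVP, the barrier of the chloro member moves by +4.1 kcal/mol, that of the methyl member by +3.8 kcal/mol; with its sign, as the methyl member's barrier less the chloro member's, the gap reads +1.1 kcal/mol and then +0.8 kcal/mol: a move of 0.3 kcal/mol.

Among 509 counted pairs that 516 reactions of the class form, by size, the median move is 3.8 kcal/mol for a barrier and 0.3 kcal/mol for a gap, and eight gaps of ten move by 0.9 kcal/mol or less; counted over the 357 pairs whose gap is called at B3LYP-D3(BJ)/def2-SVP: the same order at B3LYP-D3(BJ)/def2-TZVP in 334, the other order in 1, too close to call in 22; this pair is among those counted.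

When a further pair of the class is taken up, the estimate of the gap at B3LYP-D3(BJ)/def2-TZVP is the gap at B3LYP-D3(BJ)/def2-SVP, to within 0.9 kcal/mol in eight cases of ten; a single barrier is another matter: its median move, 3.8 kcal/mol, is at least twice the gap's, 0.3 kcal/mol; these numbers leave aside how near either level comes to the truth.

Here the gap moves by 0.3 kcal/mol and so lies within the 0.9 kcal/mol that eight of ten keep; the pair's order, called at B3LYP-D3(BJ)/def2-SVP, comes too close to call at B3LYP-D3(BJ)/def2-TZVP.

How often such an estimate holds was counted on some computed cases of the class; for further cases it may hold less often.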